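A: Take the first reaction, `O[C@H]1C[C@]2(C1)[NH:1][CH2:4]2>>O[C@H]1C[C@]2(C1)[NH2+:1][CH-:4]2`, and beside it the second reaction, `N[C:11](N)=[N:5][C@@H:9](O)[NH2:8]>>N[C:11](N)(/[N:5]=[CH:9]\O)[NH2:8]`.

B: Start with the three-membered ring around N1 in the first reaction. Name what goes in and what is bonded to what.

A: One neutral molecule goes in, `O[C@H]1C[C@]2([CH2:4][NH:1]2)C1`. Its skeleton is a spiro system: a four-membered carbocycle and a three-membered ring share one quaternary carbon. The four-membered ring bears a hydroxyl group, on the ring carbon that is not bonded to the spiro carbon. Two methylene groups complete that ring. The three-membered ring is an aziridine, built from the spiro carbon, the secondary amine nitrogen N1 and the methylene carbon C4.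

B: C4 bears two hydrogens, and we will call one of them H4.

A: H4 is the atom that moves. C4-H4 breaks and N1-H4 forms in the same step. Those are the two bonds that change. The ring stays closed: N1 and C4 remain bonded to each other and to the spiro carbon.

B: Then N1 ends up with two hydrogens and C4 with one. Look at the formal charges on those two atoms.

A: The right-hand side is `O[C@H]1C[C@]2([CH-:4][NH2+:1]2)C1`. It carries a formal plus on N1 and a formal minus on C4, and the two charged atoms are neighbours in the ring. N1 goes from three neighbours to four, C4 from four to three. The molecule as a whole is still neutral. The hydroxyl group and the four-membered ring are drawn alike on both sides.

B: Count the bonds to hydrogen across the arrow.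

A: One goes at C4 and one comes at N1, and the count on the two sides is equal.

A: The level is ωB97M-V/def2-TZVP on geometries from B3LYP-D3(BJ)/def2-SVP in the gas phase throughout; each barrier is counted from the minimum at the reactant end of the path. Temperature 298.15 K; zero-point and thermal terms from a frequency calculation at B3LYP-D3(BJ)/def2-SVP. The first reaction's barrier in kcal/mol: electronic energy 65.5; with zero-point energy 62.0; enthalpy 62.0; free energy (harmonic, 1 atm) 62.6; free energy (low modes after Grimme, 1 M) 62.2.

B: On to the second reaction and the amino group on C9. Name what goes in here too.

A: Again one neutral molecule goes in, `N[C:11](N)=[N:5][C@H:9]([NH2:8])O`, this time an open chain. C11 carries two amino groups and a double bond to N5, which makes that end a guanidine. N5 is bonded onward to C9. C9 bears a hydrogen, a hydroxyl group, the amino group N8 and N5, and it is drawn as a stereocentre.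

B: Then N8 is the atom that travels, with its two hydrogens.

A: It is. C9-N8 breaks and C11-N8 forms in the same step, so the amino group passes from C9 across N5 to C11. At the transition state the reacting atoms form a ring of four atoms: C9, N5, C11 and N8.

B: Look at N5 on the right-hand side.

A: The right-hand side is `N[C:11](N)([NH2:8])/[N:5]=[CH:9]\O`. C11-N5 drops to a single bond and C9-N5 rises to a double bond. C11 goes from three neighbours to four and now bears three amino groups and N5, four nitrogens on one carbon. C9 goes from four neighbours to three. It keeps its hydrogen and its hydroxyl group and has become an imine carbon with no stereo mark.

B: The two unlabelled amino groups on C11 stand there on both sides.

A: They do, and every bond to hydrogen on the left stands again on the right.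

A: The second reaction's barrier in kcal/mol: electronic energy 64.3; with zero-point energy 62.2; enthalpy 61.9; free energy (harmonic, 1 atm) 62.8; free energy (low modes after Grimme, 1 M) 62.7.

B: Now take the rings and the groups in both drawings.

A: The first reaction has two rings on both sides of its arrow, and the second reaction has none on either side. The first reaction has one nitrogen and the second has four. Each has one hydroxyl group, and each side of each drawing has seven heavy atoms. The first reaction ends with two formal charges on neighbouring atoms, and the second ends with none.

B: The moving atoms differ as well. In the first reaction one hydrogen passes between two ring atoms that are bonded to each other. In the second reaction a whole amino group passes between two carbons that share N5 as a neighbour.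

A: Each drawing shows one molecule on the left and one on the right.

A: A move of the standard state from 1 atm to 1 M changes neither free-energy barrier: one species goes in and one saddle point comes out in each reaction. Apart from the standard state, the last step moves the first reaction's barrier by about -0.3 and the second's by about -0.1 kcal/mol: the low modes' treatment after Grimme.

B: Leave the rings aside and compare only what moves in each drawing.

A: With the moving hydrogen of the first reaction and the moving amino group of the second reaction side by side, one or more of the bonds that form or break in the first reaction end at a hydrogen atom, in the second reaction none does; both start from one molecule and end as one; the two are paired because their electronic barriers lie within 5.0 kcal/mol, their heavy atoms within three, they share no molecule and are not of one class. The first reaction's barrier is the higher by 1.2 kcal/mol in electronic energy; in free energy (low modes after Grimme, 1 M) no more than 1.0 kcal/mol lies between the two. Zero-point energy changes the first reaction's barrier less the second's by -1.4, the step to enthalpy by +0.3, the step to free energy by -0.3 and the last step by -0.3 kcal/mol: -1.7 kcal/mol in all, from +1.2 kcal/mol in electronic energy to -0.5 kcal/mol in free energy (low modes after Grimme, 1 M); a plus raises the first reaction's barrier against the second's. The largest of the four parts is that of zero-point energy; in 74 of every 100 pairs of this kind (a hydrogen at the changing bonds in one reaction alone; both from one molecule to one) drawn as this one is, computed alike, in which one step leads at all, the same step leads. Adding zero-point energy moves the first reaction's barrier by -3.5 and the second reaction's by -2.1 kcal/mol: the first reaction's step is the lower by 1.4 kcal/mol.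

B: C4-H4 sits on the methylene carbon of the aziridine ring, the ring atom bonded to N1 and to the spiro carbon.

A: In the calculation, above 2,500 cm-1 the first reaction has nine modes in the reactant and eight at the saddle point, the second eight and eight; in both the first count equals the number of bonds to hydrogen atoms; in the first reaction one bond to hydrogen breaks, C4-H4, and one such mode is missing at the saddle point; in the second reaction none breaks and none is missing. Taking the stretches of the bonds to hydrogen and then everything else, the modes above 2,500 cm-1 move the first reaction's barrier by -4.6 and the second's by -0.4 kcal/mol: the first reaction's part is the lower by 4.2 kcal/mol; all other modes together move the first's by +1.1 and the second's by -1.7 kcal/mol. For our pair, as in 79 of 100 pairs of this kind, the reaction with a hydrogen among the atoms whose bonds form or break has the lower zero-point step; this share is counted over all pairs of the kind, and asks only which zero-point step is the lower. In the first reaction one stretch of a bond to hydrogen, a mode above 2,500 cm-1, is there in the reactant and not at the saddle point: that of the bond that breaks; its zero-point energy comes off the barrier; all other modes together take back 2.8 kcal/mol of the 4.2 kcal/mol that the modes above 2,500 cm-1 put between the two zero-point steps.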